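`C/[N:5]=[CH:8]/[C:6](C)(O)[C:4](C)=O`

Let us draw the ring in which the bonds change: N5, C8, C6 and C4, a ring of four reacting atoms at the saddle point. Our starting molecule is `C/[N:5]=[CH:8]/[C:6](C)(O)[C:4](C)=O`. In it the imine nitrogen N5 is doubly bonded to C8, C8 is joined to C6, and C6 carries a methyl group, a hydroxyl group and the acetyl carbon C4. The product is `C[N:5]([C:4](C)=O)/[CH:8]=[C:6](\C)O`. We read the changes off the two drawings. N5-C4 forms, and with it the acetyl group arrives on nitrogen as an amide. C4-C6 breaks. N5-C8 drops to a single bond, while C6-C8 rises to a double bond that bears the hydroxyl group. The acetyl group thus migrates from carbon to nitrogen across the C8 bridge, all in the same step.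

Now we need a convention before any energy goes on the board: the level is B3LYP-D3(BJ)/def2-SVP in the gas phase and the energies are given in electronic energy, unless something else is named; a barrier is counted from the minimum at the reactant end of the path.

What do we want to know? How high is the climb to this four-membered arrangement at the level where the geometries were optimised? And what do the other levels give as single points on the same set of structures, saddle point and both minima alike?

We take the levels in the order of their names, and with the saddle point and the minima on both sides kept as optimised at B3LYP-D3(BJ)/def2-SVP, the barrier in electronic energy above the minimum at the reactant end of the path in the gas phase comes to 60.9 kcal/mol at B3LYP-D3(BJ)/def2-SVP, 61.7 kcal/mol at B3LYP/def2-SVP, 64.0 kcal/mol at M06-2X/def2-TZVP and 66.0 kcal/mol at ωB97M-V/def2-TZVP.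

The reaction energy gets its own line. For the geometry's own level we write a -10.7 kcal/mol reaction energy in electronic energy between the minima at the two ends of the path at B3LYP-D3(BJ)/def2-SVP in the gas phase. The same functional stripped of its dispersion term yields a -10.5 kcal/mol reaction energy in electronic energy between the minima at the two ends of the path at B3LYP/def2-SVP//B3LYP-D3(BJ)/def2-SVP in the gas phase. Next on the board stands a -9.2 kcal/mol reaction energy in electronic energy between the minima at the two ends of the path at M06-2X/def2-TZVP//B3LYP-D3(BJ)/def2-SVP in the gas phase. The fourth entry is a -7.5 kcal/mol reaction energy in electronic energy between the minima at the two ends of the path at ωB97M-V/def2-TZVP//B3LYP-D3(BJ)/def2-SVP in the gas phase.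

Now the shifts of the barrier against the geometry's own level, in the same sequence. For the dispersion term, at B3LYP-D3(BJ)/def2-SVP, in electronic energy, the D3(BJ) dispersion term moves the barrier, counted from the minimum at the reactant end of the path, by 0.8 kcal/mol, which counts as about the same. Then, in electronic energy in the gas phase, the change from B3LYP-D3(BJ)/def2-SVP to M06-2X/def2-TZVP//B3LYP-D3(BJ)/def2-SVP raises the barrier, counted from the minimum at the reactant end of the path, by 3.2 kcal/mol. Finally, in electronic energy in the gas phase, the change from B3LYP-D3(BJ)/def2-SVP to ωB97M-V/def2-TZVP//B3LYP-D3(BJ)/def2-SVP raises the barrier, counted from the minimum at the reactant end of the path, by 5.2 kcal/mol.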